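`[H]/N=[N:1]/C=[C:3](N)\[C:4](N)=N/[H]`

Four atoms make up the ring in which the bonds change at the saddle point. Three of them carry labels: N1, C3 and C4. The fourth is the unlabelled carbon with one hydrogen that joins N1 to C3. Full reaction for later reference: `[H]/N=[N:1]/C=[C:3](N)\[C:4](N)=N/[H]>>[H]/N=[C:4](/N)[N:1]([NH-])C=[C:3]=[NH2+]`.

Reading the reactant `[H]/N=[N:1]/C=[C:3](N)\[C:4](N)=N/[H]`: N1 is one end of a nitrogen-nitrogen double bond and is bonded to the bridging carbon. That carbon is doubly bonded to C3. C3 bears an amino group and the amidine carbon C4, which has its own amino group and an imine nitrogen. In the product `[H]/N=[C:4](/N)[N:1]([NH-])C=[C:3]=[NH2+]` the amidine carbon stands on N1. So C4-N1 forms and C4-C3 breaks, and the whole amidine group moves across the bridging carbon from C3 to N1. As drawn, the product has a negative formal charge on the nitrogen next to N1 and a positive one on the nitrogen attached to C3, and C3 has two double bonds, one on each side.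

Questions to keep open. How high is the climb to the saddle point? What energy separates the two minima? And how much do these numbers move when the level changes while the structures stay as they were optimised?

Convention for these notes: unless something else is named, an energy here is an electronic energy at B3LYP-D3(BJ)/def2-SVP in the gas phase, and a barrier is counted from the minimum at the reactant end of the path.

Barriers first. The calculation gives that with the saddle point and the minima on both sides kept as optimised at B3LYP-D3(BJ)/def2-SVP, the barrier in electronic energy above the minimum at the reactant end of the path in the gas phase comes to 62.5 kcal/mol at B3LYP-D3(BJ)/def2-SVP, 62.6 kcal/mol at B3LYP/def2-SVP and 63.6 kcal/mol at ωB97M-V/def2-TZVP.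

Now the reaction energies, same order of levels. At the geometry's own level the calculation gives a reaction energy in electronic energy between the minima at the two ends of the path at B3LYP-D3(BJ)/def2-SVP in the gas phase that comes to 45.5 kcal/mol. The next level gives a reaction energy in electronic energy between the minima at the two ends of the path at B3LYP/def2-SVP//B3LYP-D3(BJ)/def2-SVP in the gas phase that comes to 45.4 kcal/mol. The third gives a reaction energy in electronic energy between the minima at the two ends of the path at ωB97M-V/def2-TZVP//B3LYP-D3(BJ)/def2-SVP in the gas phase that comes to 49.1 kcal/mol.

Then the shifts of the barrier against the geometry's own level. According to the calculation, going from B3LYP-D3(BJ)/def2-SVP to B3LYP/def2-SVP//B3LYP-D3(BJ)/def2-SVP, in electronic energy in the gas phase, moves the barrier, counted from the minimum at the reactant end of the path, by 0.2 kcal/mol, which counts as about the same. For the remaining level, going from B3LYP-D3(BJ)/def2-SVP to ωB97M-V/def2-TZVP//B3LYP-D3(BJ)/def2-SVP, in electronic energy in the gas phase, raises the barrier, counted from the minimum at the reactant end of the path, by 1.1 kcal/mol.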